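In `COC(=O)[CH:2]=[N+:1]=[N-:3]` the carbon C2 carries the ester group and one hydrogen, and it is bound to N1, the central atom of the diazo group, with N3 at the terminal position. As drawn, N1 bears the positive formal charge and N3 the negative one. In `C[C:4]([N+](=O)[O-])=[CH2:5]` the carbon C4 carries a methyl group and a nitro group, and C5 is a plain methylene end, so both substituents of the alkene stand on C4. The product is drawn as `COC(=O)[C@H:2]1[N:1]=[N:3][CH2:5][C@@:4]1(C)[N+](=O)[O-]`. Its ring has five members, three carbons and two nitrogens, and reads round as C2, N1, N3, C5 and C4.

Setting the two sides against each other fixes what has to happen. Two bonds form: C2-C4 and N3-C5. The diazo carbon thus ends up bound to the substituted alkene carbon, and the terminal nitrogen ends up bound to the methylene end. C2-N1 drops to a single bond, and so does C4-C5. N1-N3 is drawn as a double bond on both sides of the arrow, and the formal charges on N1 and N3 are absent from the product as drawn. The ester group stays on C2, and the methyl and nitro groups stay on C4, so all three substituents sit on two neighbouring ring carbons. C4 ends with no hydrogen, bound to C2, C5, the methyl carbon and the nitro nitrogen. C2 keeps its hydrogen, C5 keeps both of its hydrogens, and C2 and C4 are both stereocentres as drawn. At the saddle point the reacting atoms form a ring of five atoms, and the calculation describes the ester carbonyl group as s-trans to the C2-N1 bond.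

No structure was relaxed in a solvent: each number there rests on single points at the gas-phase geometries and is set against the gas phase; energies are electronic, at B3LYP-D3(BJ)/def2-SVP, the barrier counted from the complex of the two partners; 0.5 kcal/mol or less counts as about the same. The calculation gives the ring closure a barrier of 21.7 kcal/mol in the gas phase. The conductor-like model lowers the barrier by 0.6 kcal/mol in acetonitrile and lowers it by 0.3 kcal/mol in toluene: the second counts as about the same as in the gas phase. SMD lowers the barrier by 0.9 kcal/mol in acetonitrile and lowers it by 0.3 kcal/mol in toluene: the second counts as about the same as in the gas phase. Which of the two continuum models is used, the conductor-like one or SMD, moves the barrier by no more than 0.5 kcal/mol for either solvent. Charges are IAO charges. The labelled atoms are the ester-bearing carbon C2, the diazo nitrogens N1 and N3, and the alkene carbons C4 and C5; at them C2-C4 and N3-C5 form, C2-N1 and C4-C5 drop to a single bond, and N1-N3 stands double in both drawings. Signs aside, the labelled atoms bear 0.30 e less charge at the transition state than at the reactant end of the path. Take 100 steps computed alike whose labelled atoms bear over 0.10 e less charge, signs aside, at the transition state: acetonitrile in the conductor-like model lowers the barrier in 31 of them, leaves it about the same in 36 and raises it in 33; this step is among the 31 with the lower barrier; in SMD acetonitrile lowers this step's barrier.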